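Start with what sits on the atoms as drawn. In `C[C:3](C)=[S+:4][O-:9]` the carbon C3 carries two methyl groups and is double-bonded to S4, which holds O9, with a formal plus on sulfur and a formal minus on oxygen. In `[CH:8]#[C:1]c1ccc([N+](=O)[O-])cc1` the triple bond C1-C8 has a hydrogen on C8 and a nitrophenyl ring on C1. So one end of the alkyne carries only hydrogen and the other carries the aryl group, and both ends of the chain C3, S4, O9 can bond to the triple bond.

That gives a fork with two ways of lining the partners up. On the substituted carbon at carbon path, new bonds form at C3-C1 and O9-C8, and the product is `C[C:3]1(C)[S:4][O:9][CH:8]=[C:1]1c1ccc([N+](=O)[O-])cc1`, with the dimethyl carbon joined to the aryl-bearing carbon. On the substituted carbon at oxygen path, new bonds form at C3-C8 and O9-C1, and the product is `C[C:3]1(C)[CH:8]=[C:1](c2ccc([N+](=O)[O-])cc2)[O:9][S:4]1`, with the aryl-bearing carbon joined to oxygen. In each case two bonds form, C3-S4 drops to a single bond, C1-C8 drops to a double bond, and a ring of five atoms closes.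

The forecaster reasoned, probably mistakenly, that C3 would be the nucleophilic end of the chain; in this molecule O9 is likely the more nucleophilic of the two ends. It reasoned that C8 would be the electrophilic end of the triple bond because attack there would leave the developing charge on C1 next to the nitrophenyl ring. The forecaster argued that C3 should pair with C8. It thought that this pairing would keep the two methyl groups away from the aryl group. The forecaster reasoned that the small oxygen end would put up with the aryl-bearing carbon. The forecaster expected that the substituted carbon at oxygen path would have the clearly lower barrier.

Barriers are counted from the separated molecules; unless something else is named they are given in electronic energy, in the gas phase, at ωB97M-V/def2-TZVP//B3LYP-D3(BJ)/def2-SVP. On the two barriers: the blind forecast that the substituted carbon at oxygen path would have the lower barrier does not hold: the barrier in electronic energy above the separated molecules at ωB97M-V/def2-TZVP//B3LYP-D3(BJ)/def2-SVP in the gas phase on the substituted carbon at carbon path, 23.0 kcal/mol, and that on the substituted carbon at oxygen path, 22.8 kcal/mol, are about the same.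

Now the transition states, where the reacting atoms form a ring of five atoms on both paths. Bond orders are Wiberg bond orders in the IAO basis, at B3LYP-D3(BJ)/def2-SVP. Take the path that joins C3 to C1: C3-C1 has made 19% of its change in bond order at the transition state of the substituted carbon at carbon path, and O9-C8 has made 44% of its change in bond order. At the transition state of the substituted carbon at carbon path, O9-C8 is further along than C3-C1. The other path joins C3 to C8: C3-C8 has made 43% of its change in bond order at the transition state of the substituted carbon at oxygen path, and O9-C1 has made 17% of its change in bond order. At the transition state of the substituted carbon at oxygen path, C3-C8 is further along than O9-C1.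

Back to the two barriers, set side by side: the barrier in electronic energy above the separated molecules at ωB97M-V/def2-TZVP//B3LYP-D3(BJ)/def2-SVP in the gas phase of the substituted carbon at oxygen path and that of the substituted carbon at carbon path lie 0.2 kcal/mol apart, which counts as about the same. The substituted carbon at oxygen path and the substituted carbon at carbon path lie too close to name a winner.

Where do the two transition states stand on their paths? The transition state is early in both paths. On how far the new bonds have come, the mean share of their change in bond order that the two forming bonds have made at the transition state of the substituted carbon at carbon path, 32%, and that at the transition state of the substituted carbon at oxygen path, 30%, are about the same. And how evenly do the two new bonds form? The synchronicity at the transition state of the substituted carbon at carbon path, 0.62, is larger than that at the transition state of the substituted carbon at oxygen path, 0.56.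

The two products differ in what is bonded to oxygen, and their energies can be set against the starting molecules: the reaction energy in electronic energy between the separate, relaxed molecules of the two sides at ωB97M-V/def2-TZVP//B3LYP-D3(BJ)/def2-SVP in the gas phase on the substituted carbon at oxygen path, -49.0 kcal/mol, is lower than that on the substituted carbon at carbon path, -45.6 kcal/mol. A second pair of barriers comes from the geometry calculation itself: the barrier in electronic energy above the separated molecules at B3LYP-D3(BJ)/def2-SVP in the gas phase on the substituted carbon at oxygen path, 11.9 kcal/mol, is higher than that on the substituted carbon at carbon path, 10.1 kcal/mol.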